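The structures come first: `Oc1c2ncccc2c(cc1)C[N:7](CCCC(Nc1ccccc1)=O)CCC[CH2:3][Br:5]>>c1cc2c(c(O)ccc2C[N+:7]2(CCCC(=O)Nc3ccccc3)[CH2:3]CCC2)nc1.[Br-:5]`.

As drawn, the step is a displacement of bromide by an amine of the same chain, which closes a ring.

The forecaster thought first of charge. It reasoned that two neutral groups would become a cation and an anion. The forecaster argued that in the gas phase nothing would shield that growing separation of charge, and it expected the barrier to be pushed up on that account.

What might pull the barrier down again? The four-carbon tether should hold the nitrogen lone pair close to C3. Three alkyl-type substituents should make N7 a good nucleophile, and bromide should be a good leaving group. The forecaster pictured the amide hydrogen, and possibly the phenol hydrogen, reaching the departing bromide. That contact should stabilise the transition state like a small internal shell, though a folded reactant might share part of the gain. From these points the forecaster concluded on one figure for the barrier.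

How far should the two bonds stretch? The forecaster expected C3-Br5 to be drawn out well beyond its normal length, and it thought the internal contact could favour that stretching. Ring constraints should keep N7-C3 somewhat long.

What do the drawn structures fix? The product holds a five-membered ring with a formal positive charge on its nitrogen. Beside it stands bromide. N7-C3 forms and C3-Br5 breaks.

How high is the barrier?

Geometries and energies were produced by a neural network potential named OrbMol v2. Gas-phase free energy (low modes treated after Grimme, at 298 K and 1 atm) is meant, counted from the path's first minimum. This step has a barrier of 25.5 kcal/mol, and the blind forecast of 23.0 kcal/mol for the barrier was 2.5 kcal/mol too low. The path was traced from one starting conformer.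

What of the energy of the whole step? The calculation reports a reaction energy of -3.0 kcal/mol, from one end of the path to the other, where the products stay together as an ion pair.

How much bonding do the two bonds show at the saddle point? GFN2-xTB yielded the Wiberg bond orders. The computed structure has a bond order of 0.32 for N7-C3 at the saddle, beside a bond order of 0.56 for C3-Br5.

Now the lengths, with the new bond taken up here. The product has N7-C3 measuring 1.51 Å in the path's last minimum. The computed saddle point shows N7-C3 of length 2.05 Å in the transition state, and the forecast of 2.08 Å for N7-C3 turned out 0.03 Å too long.

And the bond to bromine? The reactant has C3-Br5 measuring 1.95 Å in the path's first minimum. The saddle point shows a C3-Br5 separation of 2.49 Å in the transition state, and the guess of 2.55 Å for C3-Br5 was 0.06 Å too long. The potential stands in for ωB97M-V in def2-TZVPD.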